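On the board we have an N-hydroxy hydrazine: one nitrogen carries a hydroxyl group and a vinyl group, its nitrogen neighbour carries an ethyl group and a hydrogen. The product is a nitroso compound with the ethylamino group on a carbon that also bears a methyl group.

`CC[NH:5][N:6]([OH:1])[CH:2]=[CH2:9]>>CC[NH:5][CH:2]([CH3:9])[N:6]=[O:1]`

As drawn, C9-H1 and N5-C2 form, while O1-H1 and N6-N5 break, and the reacting atoms form a ring of six atoms at the transition state.

In the order reactant end of the path, transition state, product end, the bonds that change have these Wiberg orders (IAO basis, at B3LYP-D3(BJ)/def2-SVP): C9-H1 0.00, 0.18, 0.96; N5-C2 0.01, 0.68, 1.02; O1-H1 0.86, 0.68, 0.00; N6-N5 1.06, 0.81, 0.09; N6-O1 0.91, 1.14, 1.90; C2-C9 1.88, 1.38, 1.01.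

The ethylamino nitrogen N5 leaves the hydroxyl-bearing N6 for the inner vinyl carbon C2, and H1 is the hydroxyl hydrogen bound for the terminal methylene carbon C9; in the calculation, among the bonds that form or break the one furthest along at the transition state is N5-C2, which forms, at 66% of its change in bond order; the one least far along is C9-H1, which forms, at 19%.

The synchronicity at the transition state is 0.67: it is counted only over the bonds that form or break (C9-H1, N5-C2, O1-H1 and N6-N5), not over those that only change their order, and 1 would mean that all of them have gone through the same share of their change in bond order.

In e, and once more in the order reactant end of the path, transition state, product end, the named atoms bear these IAO charges, at B3LYP-D3(BJ)/def2-SVP: H1 0.36, 0.30, 0.14; O1 -0.48, -0.40, -0.25; N6 0.02, -0.05, 0.04; N5 -0.28, -0.14, -0.37; C2 -0.04, 0.07, 0.07; C9 -0.36, -0.63, -0.40.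

C9 is the outer carbon of the vinyl group, the one that ends up in the methyl group, and N5 is the nitrogen that keeps its ethyl group and its own hydrogen throughout; of the three places it is at the transition state that C9 is most negative: by 0.27 e against the reactant end of the path, by 0.23 e against the product end; of the three places it is at the transition state that N5 is most positive: by 0.14 e against the reactant end of the path, by 0.23 e against the product end.

Added up over the changing bonds that end at one atom, the Wiberg orders at the reactant end of the path, at the transition state and at the product end come to: C9 (C9-H1 and C2-C9): 1.88, 1.56, 1.97, lowest at the transition state; N5 (N5-C2 and N6-N5): 1.07, 1.49, 1.11, highest at the transition state.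

Of every 100 named atoms, in the steps computed for this set as this one was, that have two or more changing bonds and are more negative at the transition state than at either end of the path, the sum of these bonds' orders is lowest at the transition state, by 0.10 or more against both ends, in 95, neither lowest nor highest by that much in 5, and highest in 0; C9 is one of the 95 with the lowest sum at the transition state.

For this passage of the amino group and the hydroxyl hydrogen across the vinyl group, we get from the computed path a barrier of 54.7 kcal/mol in electronic energy above the minimum at the reactant end of the path at ωB97M-V/def2-TZVP//B3LYP-D3(BJ)/def2-SVP in the gas phase.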